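A: The forecaster thought at once of a four-centre exchange. The reactant is `C[C:9](C)([CH3:3])[CH:1](O)[CH:5]=O`, and the products are `C[C:9](C)=[CH:1]O` and `O=[CH:5][CH3:3]`.

B: Read the bonds off the drawing for me.

A: C9 is the quaternary carbon and carries the methyl carbon C3. C1 carries the hydroxyl group and the formyl carbon C5. C9-C3 breaks and C1-C5 breaks. C3-C5 forms. C9-C1 rises to a double bond. The reacting atoms form a ring of four atoms at the transition state.

B: What did the forecaster make of that ring?

A: The forecaster judged such an exchange between single bonds to be electronically unfavourable. It reasoned that the migrating methyl carbon would have to bridge two carbons with poor overlap. The barrier should therefore come close to the cost of nearly breaking a carbon-carbon bond.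

B: Did anything soften that?

A: The forecaster thought that the hydroxyl group would stabilise the developing double bond. The two remaining methyl groups were expected to stabilise C9. The forecaster argued that the formyl group should be a comparatively good leaving fragment, since its oxygen would stabilise acyl character.

B: And the geometry?

A: The forecaster expected the two breaking bonds to be stretched unevenly. It reasoned that a methyl transfer would need a long arrangement, so the methyl group should be substantially detached from C9. The bond from C1 to the formyl carbon was expected to be stretched by a smaller amount, as that carbon would swing to receive the methyl group.

B: Where did that place the transition state?

A: The forecaster reasoned that trading a single bond for a double-bond component should cost energy. With both breaking bonds expected to be beyond their normal lengths, the forecaster concluded that the transition state would be late.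

Bond orders (Wiberg, IAO basis) and IAO charges are ours, at B3LYP-D3(BJ)/def2-SVP on the geometries of the RGD1 data set. The saddle point and the energies are that set's own: electronic energies at B3LYP-D3/TZVP in the gas phase, each side as the set optimised it, each molecule on its own. The set assigned the saddle point to this reaction with a trained classifier, and it reports no path followed from it at a DFT level.

B: Take the methyl departure. How long is that bond at the saddle point?

A: The optimised structure has C9-C3 measuring 2.32 Å at the transition state. The forecast of 2.30 Å for C9-C3 is 0.02 Å shorter than the calculated value and counts as a hit.

B: And the formyl side?

A: There the geometry shows C1-C5 measuring 1.61 Å. On this second breaking bond, the forecast of 2.00 Å for C1-C5 is 0.39 Å longer than the calculated value.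

B: What about the new bond?

A: The saddle point has C3-C5 measuring 1.90 Å, with a C3-C5 bond order of 0.57.

B: How high is the barrier?

A: The calculation gives a barrier of 76.7 kcal/mol above the reactant. As to its height, the blind forecast of 95.0 kcal/mol for the barrier lies 18.3 kcal/mol over the calculated value.

B: The other two energies?

A: The data set's energies yield an 18.7 kcal/mol reaction energy. For the way back there is a reverse barrier above the separate products that comes to 58.0 kcal/mol.

B: How far has each bond come?

A: By bond order, C9-C3 has made 72% of its change in bond order at the transition state, and C1-C5 has made 17% of its change in bond order. For the forming bond, C3-C5 has made 56% of its change in bond order.

B: And overall?

A: Across these bonds, the three forming and breaking bonds have made 48% of their change in bond order on average. Concerning the position of the saddle point, the blind forecast that the transition state would be late does not hold: the saddle point is central.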